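I start with what the forecaster could see. It had the structures, the bonds that change, the level and the medium. It had no energy, no distance and no bond order from the calculation. I take the same seat and read the drawing.

Here is the step as drawn: `CO[C:9](=[CH2:5])[O:2][CH2:8][C:7]#[C:1]COC(C)=O>>CO[C:9]([CH2:5][C:1](COC(C)=O)=[C:7]=[CH2:8])=[O:2]`.

As drawn, from left to right, this step is a propargyl Claisen-type [3,3]-sigmatropic rearrangement to an allene.

I walk along the reactant. C9 carries the methoxy group. C9 is doubly bonded to the methylene end C5 and singly bonded to O2. O2 is joined to C8, and C8 is joined to C7. C7 and C1 share the triple bond, and C1 carries the acetoxymethyl group.

Now the product. C5-C1 forms, a new bond between the two ends of the chain. O2-C8 breaks. C9-O2 rises to a double bond, and that is the carbonyl of the methyl ester. C5-C9 drops to a single bond. C8-C7 rises to a double bond. C7-C1 drops from a triple to a double bond, and C8, C7 and C1 now make the allene. At the transition state the reacting atoms C5, C9, O2, C8, C7 and C1 form a ring of six atoms.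

That is what the drawing gives me. The rest has to be reasoned.

The forecaster reasoned that the methoxy group on C9 would support the forming carbonyl. It thought this would encourage the breaking carbon-oxygen bond to lengthen ahead of the closing carbon-carbon bond. The forecaster judged that the acetoxymethyl group on C1 would slightly raise the cost of building the new bond. It assumed that turning a linear alkyne into an allene, which it mistook for bent though the finished allene is also linear at its central carbon, should cost some energy, and that the methoxy group should pull the barrier back down. The forecaster concluded that these effects would balance at one figure for the barrier. The forecaster expected a long forming C5-C1 distance and an O2-C8 distance that would already be stretched. It reasoned that both bond changes should stand at a like stage, and that the bending toward the allene it had pictured should be partial. The forecaster concluded that the transition state would be central.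

Now I go to the calculation, one item at a time.

I take the bond that forms. The path ends with a C5-C1 distance of 1.53 Å at the product end of the path. The transition state has a C5-C1 distance of 2.21 Å at the transition state. The forecast of 2.25 Å for C5-C1 came out 0.04 Å too long, which counts as a hit.

Next, the bond that breaks. The path starts with an O2-C8 distance of 1.42 Å at the reactant end of the path, and the transition state has an O2-C8 distance of 1.67 Å at the transition state. The forecast of 2.00 Å for O2-C8 came out 0.33 Å too long.

I check the motion across the saddle. The optimised structure has a single imaginary frequency of 455i cm-1. C5-C1 makes up 57% of the stretching of the two forming and breaking bonds in the imaginary mode, and O2-C8 makes up 43% of the stretching of the two forming and breaking bonds in the imaginary mode.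

I want bond orders now. By bond order is meant the Wiberg bond order in the IAO basis, by charge the IAO charge, at B3LYP-D3(BJ)/def2-SVP. The two bonds in question stand at a C5-C1 bond order of 0.32 at the transition state and an O2-C8 bond order of 0.63. Round the ring I read a C9-O2 bond order of 1.25 and a C8-C7 bond order of 1.27. The remaining two stand at a C5-C9 bond order of 1.46 and a C7-C1 bond order of 2.39.

Charges go side by side, each atom with its own start. On C5 I find a charge of -0.46 e on C5 at the reactant end of the path and a charge of -0.36 e on C5 at the transition state. On O2 I find a charge of -0.34 e on O2 at the reactant end of the path and a charge of -0.40 e on O2 at the transition state.

How far have the two bonds come? C5-C1 has made 33% of its change in bond order, and O2-C8 has made 33% of its change in bond order. At the transition state, C5-C1 and O2-C8 are about equally far along. Along the path the bonds change in one stage. The blind forecast that the transition state would be central does not hold: the saddle point is early.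

I still owe the energies. Unless something else is named, an energy here is a free energy (low modes after Grimme, 1 atm) at ωB97M-V/def2-TZVP on geometries from B3LYP-D3(BJ)/def2-SVP in the gas phase and a barrier is counted from the minimum at the reactant end of the path. The whole step comes with a -41.0 kcal/mol reaction energy in free energy (low modes after Grimme, 1 atm) between the minima at the two ends of the path at ωB97M-V/def2-TZVP//B3LYP-D3(BJ)/def2-SVP in the gas phase. To get there the molecule has to pass a barrier that comes to 23.2 kcal/mol in free energy (low modes after Grimme, 1 atm) above the minimum at the reactant end of the path at ωB97M-V/def2-TZVP//B3LYP-D3(BJ)/def2-SVP in the gas phase. The blind forecast of 27.0 kcal/mol for the barrier in free energy (low modes after Grimme, 1 atm) above the minimum at the reactant end of the path at ωB97M-V/def2-TZVP//B3LYP-D3(BJ)/def2-SVP in the gas phase came out 3.8 kcal/mol too high.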